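Reading the starting material `C[N:3]([OH:6])[N:2]([OH:5])[N:7](C)C` as drawn, three nitrogens stand in a row. N3 carries a methyl group and the hydroxyl oxygen O6. N2, in the middle, carries the hydroxyl oxygen O5 with its hydrogen H5. N7 is the dimethylamino nitrogen, attached to N2. The products are `C[N:3]([N:2]=[O:5])[N:7](C)C` and water, `[OH2:6]`. In the nitrogen product the dimethylamino group sits on N3, and N2 is left with O5 alone as a nitroso group.

The bookkeeping from the drawings is this. N3-O6 breaks, which frees the hydroxyl group. O5-H5 breaks and O6-H5 forms, which turns that hydroxyl group into water. N2-N7 breaks and N3-N7 forms, so the dimethylamino group moves from one nitrogen to its neighbour. N2-O5 rises to a double bond.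

That leaves several open questions. Does the path run through in one go? Where on it does the transition state lie? How high is the barrier? Does the loss of water come along with the shift of the dimethylamino group, or is there an order between them?

Two conventions are needed for what comes next. On the bonds, by bond order is meant the Wiberg bond order in the IAO basis. On the energies, what follows is electronic energy at B3LYP-D3(BJ)/def2-SVP in the gas phase wherever nothing else is named, with each barrier counted from the minimum at the reactant end of the path.

As to the shape of the path, the path runs in one stage. The place to look on the way up is the hydrogen H5 between its two oxygens, the link from N3 to its hydroxyl oxygen, and the position of N7 relative to N2 and N3. In the calculation, 26% into the stretch of the path in which the bonds change, the electronic energy at B3LYP-D3(BJ)/def2-SVP in the gas phase stands at 42.3 kcal/mol above the minimum at the reactant end of the path; N3-N7 is 1.98 Å long (bond order 0.26), O6-H5 is 1.35 Å long (0.30), N2-N7 is 1.44 Å long (0.95), O5-H5 is 1.09 Å long (0.57), N3-O6 is 1.91 Å long (0.60).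

Where is the top? According to the computed path, the transition state comes at 31% of the stretch of the path in which the bonds change, and judged by how far the bond changes have come, the transition state is central. How high is it? The saddle point corresponds to a barrier in electronic energy above the minimum at the reactant end of the path at B3LYP-D3(BJ)/def2-SVP in the gas phase that comes to 47.2 kcal/mol. A single-point energy on the same geometry gives a barrier in electronic energy above the minimum at the reactant end of the path at ωB97M-V/def2-TZVP//B3LYP-D3(BJ)/def2-SVP in the gas phase that comes to 53.9 kcal/mol.

How do the bonds stand relative to one another at the top? For the departing hydroxyl group, at the transition state, N3-O6 is further along than N2-N7. For the hydrogen, at the transition state, O5-H5 is further along than N2-N7.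

Beyond the saddle point the thing to watch is the dimethylamino nitrogen. What is its hold on N2 and on N3 there, and how does the water molecule look by then? On the product side of the path, 75% into the stretch of the path in which the bonds change, the electronic energy at B3LYP-D3(BJ)/def2-SVP in the gas phase stands at 7.6 kcal/mol above the minimum at the reactant end of the path; N3-N7 is 1.44 Å long (bond order 0.96), O6-H5 is 0.97 Å long (0.81), N2-N7 is 1.83 Å long (0.40), O5-H5 is 1.82 Å long (0.07), N3-O6 is 2.59 Å long (0.01).

This leaves the question of sequence between the water loss and the old bond of the migrating group. For the hydroxyl group that leaves N3, along the path N3-O6 changes before N2-N7. For the hydrogen that leaves O5, along the path O5-H5 changes before N2-N7. For the new bond of the water molecule, along the path N2-N7 lags behind O6-H5.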